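The same two molecules start every path here: the diene `CS(=O)(=O)[C:8]([CH:3]=[CH2:5])=[CH2:4]` and the aldehyde `c1coc([CH:1]=[O:2])n1`. The methylsulfonyl group stands on C8; C4 is the methylene end joined to C8, and C5 is the methylene end joined to C3. The aldehyde offers C1 and O2 to those two ends, and it can do so in two orientations.

In the para orientation, drawn as `CS(=O)(=O)[C:8]([CH:3]=[CH2:5])=[CH2:4].c1coc([CH:1]=[O:2])n1>>CS(=O)(=O)[C:8]1=[CH:3][CH2:5][C@H:1](c2ncco2)[O:2][CH2:4]1`, C5-C1 and C4-O2 form. In the meta orientation, with the product `CS(=O)(=O)[C:8]1=[CH:3][CH2:5][O:2][C@@H:1](c2ncco2)[CH2:4]1`, C4-C1 and C5-O2 form. Either way C3-C8 rises to a double bond, and C5-C3, C8-C4 and C1-O2 each drop to a single bond. Each product holds a six-membered ring with one oxygen atom in it.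

Each orientation comes in two forms, exo and endo, with the same bonds changing in both. The four paths are exo para, exo meta, endo meta and endo para. What do the new bonds look like on each path, how high is each barrier, and which quantities go along with the barrier?

By bond order is meant the Wiberg bond order in the IAO basis, by charge the IAO charge, at B3LYP-D3(BJ)/def2-SVP. On every path the reacting atoms form a ring of six atoms at the transition state. What are the lengths of the two new bonds? For the para orientation the optimised structures show 2.27 Å for C5-C1 and 1.86 Å for C4-O2 at the transition state of the exo para path, and 2.15 Å for C5-C1 and 1.94 Å for C4-O2 at the transition state of the endo para path. For the meta orientation they show 2.22 Å for C4-C1 and 1.91 Å for C5-O2 at the transition state of the exo meta path, and 2.13 Å for C4-C1 and 1.93 Å for C5-O2 at the transition state of the endo meta path.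

How high is each barrier? For all energies here, the level is ωB97M-V/def2-TZVP//B3LYP-D3(BJ)/def2-SVP in the gas phase, the energies are given in electronic energy and a barrier is counted from the separated molecules, unless something else is named. The four paths come out in rising order of the barrier in electronic energy above the separated molecules at ωB97M-V/def2-TZVP//B3LYP-D3(BJ)/def2-SVP in the gas phase: the endo para path, 19.1 kcal/mol; the exo para path, 20.5 kcal/mol, and the endo meta path, 21.3 kcal/mol, about the same; the exo meta path, 23.4 kcal/mol.

The exo para and endo para paths end in the same drawn product, `CS(=O)(=O)C1=CC[C@H](c2ncco2)OC1`. What is the gap between them? The barrier in electronic energy above the separated molecules at ωB97M-V/def2-TZVP//B3LYP-D3(BJ)/def2-SVP in the gas phase of the endo para path lies 1.4 kcal/mol below that of the exo para path. For this pair, the endo para path is favoured over the exo para path, of the paths computed.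

With the barriers in place, the transition states can be set side by side again. Where does each one stand on its path? The transition state is central in all four paths. Are the two new bonds equally far along on the endo paths? At the transition state of the endo para path, C4-O2 and C5-C1 are about equally far along, and C5-O2 and C4-C1 are about equally far along at the transition state of the endo meta path.

What charge does the aldehyde oxygen carry at each transition state? The paths stand in rising order of the charge on O2 at the transition state: the endo meta path, -0.41 e, and the endo para path, -0.41 e, about the same; the exo meta path, -0.38 e, and the exo para path, -0.38 e, about the same. Does the charge on O2 go along with the barrier here?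

Among the four paths, in every pair that differs in both, the lower barrier in electronic energy above the separated molecules at ωB97M-V/def2-TZVP//B3LYP-D3(BJ)/def2-SVP in the gas phase goes with the more negative charge on O2 at the transition state; in two further pairs the barrier differs though that charge does not.

Now the reaction energies. The four paths stand in rising order of the reaction energy in electronic energy between the separate, relaxed molecules of the two sides at ωB97M-V/def2-TZVP//B3LYP-D3(BJ)/def2-SVP in the gas phase: the endo meta path, -33.4 kcal/mol, and the exo meta path, -33.4 kcal/mol, about the same; the endo para path, -31.7 kcal/mol, and the exo para path, -30.9 kcal/mol, about the same. Does the reaction energy go along with the barrier here?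

Among the four paths, in every pair that differs in both, the lower barrier in electronic energy above the separated molecules at ωB97M-V/def2-TZVP//B3LYP-D3(BJ)/def2-SVP in the gas phase goes with the higher reaction energy between the separate, relaxed molecules of the two sides; in two further pairs the barrier differs though the reaction energy does not.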